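How far along its path does the saddle point of this step lie, and does the step go with its class?

Let us begin at the reactant end of the path, before any bond has started to change. There we have two molecules, and the step as drawn is `C/[N+:1]([CH2-:6])=[CH:2]/C#N.C[Se][CH:8]=[CH2:4]>>C[Se][C@@H:8]1[C@@H:2](C#N)[N:1](C)[CH2:6][CH2:4]1`. As drawn, from left to right, this step is a 1,3-dipolar cycloaddition of an azomethine ylide to an alkene.

Take the azomethine ylide, `[CH2-:6]/[N+:1](C)=[CH:2]\C#N`, atom by atom. Its centre is N1, which carries a formal positive charge and a methyl group. N1 is joined on one side to C6, a methylene end with a formal negative charge, and on the other side by a double bond to C2. C2 carries one hydrogen and a cyano group.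

The alkene, `[CH2:4]=[CH:8][Se]C`, is a vinyl unit on selenium. C8 is the substituted carbon: it carries one hydrogen and a methylseleno group, with the selenium directly on C8 and a methyl group on the selenium. C4 is the terminal carbon, a methylene end with two hydrogens.

Now read across the arrow. Two bonds form, each between an end of the ylide and a carbon of the alkene. C2-C8 forms between the carbon that bears the cyano group and the carbon that bears the methylseleno group. C6-C4 forms between the two methylene ends. C8-C4 and N1-C2 each drop to a single bond. Nothing is drawn as breaking: the cyano group, the methylseleno group and the methyl group on N1 stay on the atoms that carry them.

The product, `C[Se][C@H:8]1[CH2:4][CH2:6][N:1](C)[C@@H:2]1C#N`, is a saturated ring of five atoms, four carbons and one nitrogen, and it is drawn with no formal charges. Going round that ring from N1, we meet C2 with the cyano group, C8 with the methylseleno group, and then the methylene carbons C4 and C6, which lead back to N1. C2 and C8 are drawn with a defined configuration. Between these two ends of the path lies the saddle point, whose shape is endo.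

At B3LYP-D3(BJ)/def2-SVP in the gas phase: electronic energies, counted from the complex of the two partners; a bond's progress is the share made of its change in Wiberg bond order between the path's two ends. The barrier comes to 6.5 kcal/mol, the reaction energy to -43.3 kcal/mol. The saddle point has C2-C8 at 2.54 Å (bond order 0.23) and C6-C4 at 2.27 Å (bond order 0.33). On the mean the two forming bonds have come 28% of their way at the saddle point; the 258 steps of its class computed alike show a median of 27%, eight of ten between 20% and 30%: this step lies inside that span. These steps split at their median reaction energy, -43.0 kcal/mol: the more downhill half has its saddle points at a median of 26%, the other half at 27%: within a point of each other: in this class the two halves do not part; this step is of the more downhill half. Its class beside two others computed alike, in the order of their median reaction energies; each gives that median and the median of how far the bonds have come at the saddle points: this step's class, 258 steps: -43.0 kcal/mol, 27%; a transfer of two hydrogens from formic acid to an imine, drawn as one step, 37 steps: -17.3 kcal/mol, 50%; an azide-tetrazole ring closure, 382 steps: +0.9 kcal/mol, 36%. In this step's class the bonds have come within 7 points of the class's median in eight of ten or more of the steps: so much to allow for on a next step of the class. For steps of this kind the more reliable ωB97M-V/def2-TZVP puts the reaction energy about 9 kcal/mol lower than B3LYP-D3(BJ)/def2-SVP does, which would make it about -52 kcal/mol for this step. At ωB97M-V/def2-TZVP the median reaction energy for this step's class would be about -52 kcal/mol in place of -43.0 kcal/mol. At ωB97M-V/def2-TZVP the median reaction energy for the azide-tetrazole ring closure would be about -5 kcal/mol in place of +0.9 kcal/mol, so over half of the steps counted for it are downhill, not uphill.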